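The forecaster could see the drawn structures, the bonds that change, the level and the medium, and it could see no computed number. The step as drawn runs `Clc1ccc([N:1]=[N+:7]=[N-:6])cc1.O=C1OC[CH:8]=[CH:2]1>>O=C1OC[C@H:8]2[N:6]=[N:7][N:1](c3ccc(Cl)cc3)[C@@H:2]12`.

The step drawn here, read from left to right, is a 1,3-dipolar cycloaddition of an azide to an alkene.

Partner A is `[N-:6]=[N+:7]=[N:1]c1ccc(Cl)cc1`, which bears N1, N6 and N7, and partner B is `O=C1[CH:2]=[CH:8]CO1`, which bears C2 and C8.

What do the structures themselves settle? Two bonds form, N1-C2 and N6-C8, and they close a five-membered ring of N1, N7, N6, C8 and C2. N1 carries the chlorophenyl group. C2 stands next to the lactone carbonyl carbon, and C8 stands next to the ring methylene.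

Which forming bond should be the shorter at the transition state? The forecaster reasoned that the carbonyl would leave C8 the electron-poor end of the alkene. It mistook N6 for the nucleophilic end, which in an azide is the substituted nitrogen, here N1, and so reasoned that N6 would engage C8 first. N1 was expected to lag in its bond to C2. The forecaster guessed a length for each forming bond, with N6-C8 the shorter one.

How high should the barrier be? The forecaster reasoned that the lactone would lower the alkene orbital that receives the azide's electrons. It expected the bending of the azide to cost energy all the same. From this it guessed a value for the barrier in enthalpy.

Where should the transition state lie on the path? The forecaster pictured a step that would release energy and still need a climb. It concluded that the transition state would sit in the middle of the path, with both forming bonds partly made.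

Now the geometry of the saddle point. The optimised structure has N6-C8 at 2.06 Å at the transition state. The forecast of 2.15 Å for N6-C8 is 0.09 Å longer than the calculated value and counts as a hit. Its partner in the ring comes to N1-C2 at 2.10 Å. The forecast of 2.35 Å for N1-C2 is 0.25 Å longer than the calculated value. The product ring then has N1-C2 at 1.46 Å at the product end of the path and N6-C8 at 1.48 Å. This saddle point carries a single imaginary frequency of 396i cm-1. The path has a single stage.

What does it cost to reach that point? Here the level is ωB97M-V/def2-TZVP//B3LYP-D3(BJ)/def2-SVP in the gas phase, energies are told in enthalpy and a barrier is measured from the separated molecules, save where something else is named. The calculation first offers a barrier of 12.2 kcal/mol at B3LYP-D3(BJ)/def2-SVP in the gas phase, in electronic energy, above the separated molecules. Next comes a barrier of 20.0 kcal/mol at ωB97M-V/def2-TZVP//B3LYP-D3(BJ)/def2-SVP in the gas phase, in enthalpy, above the separated molecules. The blind forecast of 21.0 kcal/mol for the barrier in enthalpy above the separated molecules at ωB97M-V/def2-TZVP//B3LYP-D3(BJ)/def2-SVP in the gas phase lies 1.0 kcal/mol over the calculated value and counts as a hit.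

What does each partner pay to take on its shape at the saddle point? The electronic distortion energy of partner B at B3LYP-D3(BJ)/def2-SVP in the gas phase, 8.8 kcal/mol, is smaller than that of partner A, 23.5 kcal/mol. Contact between the two comes to an electronic interaction energy of -20.0 kcal/mol between the two distorted partners at the transition state at B3LYP-D3(BJ)/def2-SVP in the gas phase.

And the end of the path? The step closes with a reaction energy of -22.6 kcal/mol at ωB97M-V/def2-TZVP//B3LYP-D3(BJ)/def2-SVP in the gas phase, in enthalpy, between the separate, relaxed molecules of the two sides.

The last question concerns the look of the transition state. By bond order is meant the Wiberg bond order in the IAO basis, by charge the IAO charge, at B3LYP-D3(BJ)/def2-SVP. How far have the bonds come? The new bonds show an N6-C8 bond order of 0.41 at the transition state and an N1-C2 bond order of 0.33. Within the partners the calculation has an N1-N7 bond order of 1.42, a C2-C8 bond order of 1.45 and an N6-N7 bond order of 2.05. N6-C8 stands at 42% of its change in bond order, and N1-C2 stands at 35% of its change in bond order. On average the two forming bonds stand at 38% of their change in bond order, with a synchronicity of 0.91 at the transition state. The blind forecast that the transition state would be central does not hold: the transition state is early.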